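`[H]/N=[C:1]1\NC(=O)[CH:3]=[C:5]1O`

Four bonds carry this rearrangement: C1-C3 forms, C5-C1 breaks, C5-C3, drawn double in the reactant, drops to a single bond, and the bond from C5 to its oxygen, drawn single, rises to a double bond. The starting structure `[H]/N=[C:1]1\NC(=O)[CH:3]=[C:5]1O` is a ring of five atoms in which C1 bears the exocyclic imine, C5 bears the hydroxyl group, and C3 lies between C5 and the carbonyl carbon. In the product `[H]/N=[C:1]1\NC(=O)[CH:3]1/[C-:5]=[O+]/[H]` C5 has left the ring. It now hangs from C3 as an exocyclic carbon with a formal negative charge, joined to a protonated oxygen with a formal positive charge, and the ring that remains counts four atoms. The whole change reads `[H]/N=[C:1]1\NC(=O)[CH:3]=[C:5]1O>>[H]/N=[C:1]1\NC(=O)[CH:3]1/[C-:5]=[O+]/[H]`. At the saddle point the reacting atoms C1, C3 and C5 form a ring of three atoms.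

The saddle point and the minima on both sides of it were optimised at B3LYP-D3(BJ)/def2-SVP in the gas phase; every other level enters as a single point on those geometries. Two questions are open for a case of this kind. How high is the barrier to such a ring contraction? And how far does the number differ when the level is changed while the geometries stay as they are?

A convention comes before any energy: what follows is electronic energy at B3LYP-D3(BJ)/def2-SVP in the gas phase wherever nothing else is named, with each barrier counted from the minimum at the reactant end of the path.

The shifts are taken in turn, starting with the level that keeps the basis set of the geometries. In the calculation, going from B3LYP-D3(BJ)/def2-SVP to B3LYP/def2-SVP//B3LYP-D3(BJ)/def2-SVP, in electronic energy in the gas phase, moves the barrier, counted from the minimum at the reactant end of the path, by 0.9 kcal/mol, which counts as about the same. The next level differs in both parts of its name, and here going from B3LYP-D3(BJ)/def2-SVP to M06-2X/def2-TZVP//B3LYP-D3(BJ)/def2-SVP, in electronic energy in the gas phase, lowers the barrier, counted from the minimum at the reactant end of the path, by 3.0 kcal/mol. For the remaining level, going from B3LYP-D3(BJ)/def2-SVP to ωB97M-V/def2-TZVP//B3LYP-D3(BJ)/def2-SVP, in electronic energy in the gas phase, lowers the barrier, counted from the minimum at the reactant end of the path, by 4.6 kcal/mol.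

What these shifts show concerns this one saddle point and these levels alone. With them in hand the barriers themselves can be set side by side, in the same order: on the geometries optimised at B3LYP-D3(BJ)/def2-SVP, the saddle point's and those of the minima on both sides, the barrier in electronic energy above the minimum at the reactant end of the path in the gas phase comes to 93.0 kcal/mol at B3LYP-D3(BJ)/def2-SVP, 92.1 kcal/mol at B3LYP/def2-SVP, 90.0 kcal/mol at M06-2X/def2-TZVP and 88.4 kcal/mol at ωB97M-V/def2-TZVP.

The reaction energies belong to a separate question, namely where the product minimum stands against the reactant minimum. The geometry's own level yields a 77.4 kcal/mol reaction energy in electronic energy between the minima at the two ends of the path at B3LYP-D3(BJ)/def2-SVP in the gas phase. The single points on the same minima then give a 76.4 kcal/mol reaction energy in electronic energy between the minima at the two ends of the path at B3LYP/def2-SVP//B3LYP-D3(BJ)/def2-SVP in the gas phase. Next comes a 75.2 kcal/mol reaction energy in electronic energy between the minima at the two ends of the path at M06-2X/def2-TZVP//B3LYP-D3(BJ)/def2-SVP in the gas phase. The series closes with a 72.1 kcal/mol reaction energy in electronic energy between the minima at the two ends of the path at ωB97M-V/def2-TZVP//B3LYP-D3(BJ)/def2-SVP in the gas phase.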